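I start from the drawing: `CC[C:1](=O)[N:6](C)/[CH:5]=[N:7]/C1OCCO1>>CC[C:1](=O)[N:7](C1OCCO1)/[CH:5]=[N:6]/C`. The forecaster pictured C1 as roughly tetrahedral and partly bonded to both N6 and N7 at the transition state.

As drawn, from left to right, this step is a 1,3-shift of an acyl group between the two nitrogens of an amidine.

I read the drawing next. On the left, N6 carries a methyl group and the propanoyl group. On the right, the propanoyl group stands on N7. N7 also carries a ring carbon bonded to two oxygens. C1-N6 breaks. C1-N7 forms. N6-C5 rises to a double bond. C5-N7 drops to a single bond. That much I can commit to from the structures alone.

Now back to the forecast. The forecaster reasoned that the closed cyclic array of C1, N6, C5 and N7 would cost energy. It reasoned that the amide stabilisation of the reactant would have to go largely before the new amide could gain any. The forecaster argued that these two costs would make up the barrier. The barrier should lie above an ordinary amide rotation and below typical bond homolysis. The forecaster thought of the step as a nearly degenerate shift. The two partial bonds should then be close in length. Each should be stretched beyond a normal amide carbon-nitrogen bond and should stop short of breaking. The breaking C1-N6 should come out a little shorter than the forming C1-N7. The forecaster concluded that the transition state would be central.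

I write those guesses down and turn to the calculation. Lengths come next, one bond at a time. I take the bond that breaks. The optimised reactant has C1-N6 measuring 1.41 Å at the reactant end of the path. The saddle point shows C1-N6 measuring 1.74 Å at the transition state. The forecast of 1.93 Å for C1-N6 came out 0.19 Å too long.

Now I take the bond that forms. The product has C1-N7 measuring 1.41 Å at the product end of the path. The saddle point has C1-N7 measuring 1.76 Å at the transition state. The forecast of 1.98 Å for C1-N7 came out 0.22 Å too long. Side by side, C1-N7 at the transition state, 1.76 Å, and C1-N6, 1.74 Å, are about the same.

Is this a true saddle point? The structure has a single imaginary frequency of 299i cm-1. Of the stretching of the two forming and breaking bonds in the imaginary mode, C1-N7 makes up 53%. I note the partner figure as well: of the stretching of the two forming and breaking bonds in the imaginary mode, C1-N6 makes up 47%.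

Next question, and I need the terms for it. Charges are IAO charges and bond orders are Wiberg bond orders in the IAO basis, at B3LYP-D3(BJ)/def2-SVP. At the saddle point I find a bond order of 0.57 for C1-N6 at the transition state and a bond order of 0.56 for C1-N7. Around C5 I find a bond order of 1.50 for N6-C5 and a bond order of 1.41 for C5-N7. C1-N7 stands at 50% of its change in bond order, and C1-N6 stands at 48% of its change in bond order. On average the two forming and breaking bonds stand at 49% of their change in bond order. On the position of the saddle point, the blind forecast that the transition state would be central holds: this is a central transition state.

I look at the atoms one by one. C1 carries 0.43 e on C1 at the reactant end of the path and 0.45 e on C1 at the transition state. N6 carries -0.16 e on N6 at the reactant end of the path and -0.21 e on N6 at the transition state. N7 carries -0.36 e on N7 at the reactant end of the path and -0.30 e on N7 at the transition state.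

Energies are the last thing I need. What follows is electronic energy at ωB97M-V/def2-TZVP on geometries from B3LYP-D3(BJ)/def2-SVP in the gas phase, with each barrier counted from the reactant at its lowest located minimum, wherever nothing else is named. For the two ends of the step, I take a reaction energy of 6.0 kcal/mol in electronic energy between the reactant and the product, each at its lowest located minimum at ωB97M-V/def2-TZVP//B3LYP-D3(BJ)/def2-SVP in the gas phase.

What does a surrounding medium do? I check two cases and move on. At B3LYP-D3(BJ)/def2-SVP, in electronic energy, the SMD (solvation model based on density) continuum model of acetonitrile in place of the gas phase moves the barrier, counted from the reactant at its lowest located minimum, by 0.1 kcal/mol: the two values count as about the same. At B3LYP-D3(BJ)/def2-SVP, in electronic energy, the SMD (solvation model based on density) continuum model of toluene in place of the gas phase moves the barrier, counted from the reactant at its lowest located minimum, by 0.4 kcal/mol: the two values count as about the same.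

Now the climb itself, one method after another. The barrier in electronic energy above the reactant at its lowest located minimum in the gas phase, always with the saddle point and the minima on both sides as optimised at B3LYP-D3(BJ)/def2-SVP, comes to 37.1 kcal/mol at B3LYP-D3(BJ)/def2-SVP, 37.7 kcal/mol at B3LYP-D3(BJ)/6-31G(d), 37.6 kcal/mol at PBE0-D3(BJ)/def2-TZVP, 37.9 kcal/mol at ωB97X-D/6-311+G(d,p) and 39.0 kcal/mol at ωB97M-V/def2-TZVP. The blind forecast of 31.0 kcal/mol for the barrier in electronic energy above the reactant at its lowest located minimum at ωB97M-V/def2-TZVP//B3LYP-D3(BJ)/def2-SVP in the gas phase came out 8.0 kcal/mol too low.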